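`C[C@@H:9]1[CH:6]=[C:8](Br)[CH2:2][N:5]=[N:1]1`

Start with the groups on the ring: C9 carries a methyl group and one hydrogen and is the one stereocentre of the molecule, C8 carries a bromine, C6 carries one hydrogen, and C2 is a methylene with two hydrogens. The whole reaction as drawn is `C[C@@H:9]1[CH:6]=[C:8](Br)[CH2:2][N:5]=[N:1]1>>C/[CH:9]=[CH:6]/[C:8](Br)=[CH2:2].[N:5]#[N:1]`.

The step drawn here, read from left to right, is a retro-Diels-Alder loss of dinitrogen from a 3,6-dihydropyridazine to a diene.

The starting material, `C[C@@H:9]1[CH:6]=[C:8](Br)[CH2:2][N:5]=[N:1]1`, is a ring of six atoms, and walking round it gives C9, C6, C8, C2, N5, N1 and back to C9. Two of its links are double bonds: C6-C8 between two carbons and N5-N1 between the two nitrogens. The nitrogens stand side by side in the ring, and each is tied to one carbon on its outer side: N1 to C9, N5 to C2. Each of those two carbons is in turn attached to one end of the carbon-carbon double bond, C9 to C6 and C2 to C8. The methyl group therefore stands directly on a carbon that is bonded to nitrogen. The bromine stands one atom away from such a carbon, on C8 of the double bond, right next to C2.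

Two bonds break in this step, C9-N1 and C2-N5, and no bond forms between atoms that were unconnected in the ring. The two nitrogens leave the ring as one unit, `[N:5]#[N:1]`, and N5-N1, drawn double in the ring, ends as the triple bond of dinitrogen. What stays behind is a chain of four carbons, C9, C6, C8 and C2, still carrying the methyl group on C9 and the bromine on C8. This is the diene `C/[CH:9]=[CH:6]/[C:8](Br)=[CH2:2]`.

On the carbon side the double bonds shift. C9-C6 rises to a double bond. C8-C2 rises to a double bond. C6-C8 drops to a single bond. In the diene, C9 carries the methyl group, one hydrogen and a double bond to C6, and it is a stereocentre no longer. The C9-C6 double bond is drawn trans. C2 ends as a terminal methylene with the bromine-bearing C8 beside it. The carbon-bromine bond and the bond to the methyl group stand on both sides of the arrow, and neither side carries a formal charge.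

At B3LYP-D3(BJ)/def2-SVP in the gas phase: electronic energies, counted from the minimum at the reactant end of the path; a bond's progress is the share made of its change in Wiberg bond order between the path's two ends. The step has a barrier of 8.8 kcal/mol and a reaction energy of -32.5 kcal/mol. At the saddle point C9-N1 measures 1.84 Å (bond order 0.57) and C2-N5 measures 1.81 Å (bond order 0.61). The 274 steps of its class, computed alike, have a median of 38% for how far the two breaking bonds have come at the saddle point, and eight of ten lie between 35% and 41%; here it is 38% on the mean: this step lies inside that span. These steps split at their median reaction energy, -31.5 kcal/mol: the more downhill half has its saddle points at a median of 38%, the other half at 39%: within a point of each other: in this class the two halves do not part; this step is of the more downhill half. Its class beside two others computed alike, in the order of their median reaction energies; each gives that median and the median of how far the bonds have come at the saddle points: this step's own class, 274 steps: -31.5 kcal/mol, 38%; 195 steps of the kind a rearrangement of an isocyanide to a nitrile: -19.3 kcal/mol, 61%; 74 steps of the kind a loss of dinitrogen from a 2,5-disubstituted tetrazole to a nitrile imine: +20.4 kcal/mol, 68%. Within 3 points of the median of this step's class: there lie eight of ten or more of its steps, and so much a next step of the class has to allow for.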